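Start with what the drawings settle. The reactants `[O:5]=[C:9]1[CH:2]=[C:4](c2ccccc2-c2cc(F)cc(F)c2)[O:6][C:10]1=[O:8]` and `[O:5]=[C:9]1[CH:2]=[C:4](c2ccccc2C2OCCO2)[O:6][C:10]1=[O:8]` share one five-membered ring with two neighbouring carbonyl groups, and a benzene ring hangs on that ring. The benzene ring is attached at C4, and C4 is one of the reacting atoms. The one difference lies at the ortho position of the benzene ring: the 3,5-difluorophenyl group in one member, the 1,3-dioxolan-2-yl group in the other. Each of these groups sits further off from the reacting atoms.

What must change is drawn as well. O6-C10 breaks and C10-C9 breaks, C10 leaves with O8 as `[C-]#[O+]`, and the remaining chain opens to the ketene `O=C=CC(=O)c1ccccc1-c1cc(F)cc(F)c1` or `O=C=CC(=O)c1ccccc1C1OCCO1`.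

What should a change so remote do to the barrier? The forecaster reasoned that the ortho group would act mostly indirectly. It thought that the twist of the benzene ring would take comparable stabilization from both sides of the barrier. The forecaster judged that the small through-space contacts of the two groups would pull in similar directions, and it concluded that the two barriers would come out about the same.

Unless something else is named, an energy here is an electronic energy at ωB97M-V/def2-TZVP on geometries from B3LYP-D3(BJ)/def2-SVP in the gas phase, and a barrier is counted from the reactant at its lowest located minimum. The blind forecast that the two barriers would come out about the same does not hold: the barrier in electronic energy above the reactant at its lowest located minimum at ωB97M-V/def2-TZVP//B3LYP-D3(BJ)/def2-SVP in the gas phase for the 1,3-dioxolan-2-yl member, 29.1 kcal/mol, is higher than that for the 3,5-difluorophenyl member, 28.0 kcal/mol. On the width of the gap, the blind forecast of 0.7 kcal/mol for the gap between the two barriers in electronic energy above the reactant at its lowest located minimum at ωB97M-V/def2-TZVP//B3LYP-D3(BJ)/def2-SVP in the gas phase came out 0.4 kcal/mol too small. The barrier in electronic energy above the reactant at its lowest located minimum at ωB97M-V/def2-TZVP//B3LYP-D3(BJ)/def2-SVP in the gas phase of the 3,5-difluorophenyl member lies 1.1 kcal/mol below that of the 1,3-dioxolan-2-yl member.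

What has to be known next is how each transition state is built. Both O6-C10 and C10-C9 must break: how far has each come in each member? The charges are IAO charges and the bond orders are of Wiberg's kind, in the IAO basis, at B3LYP-D3(BJ)/def2-SVP. At the transition state of the 3,5-difluorophenyl member, C10-C9 is less advanced than O6-C10, and at the transition state of the 1,3-dioxolan-2-yl member, O6-C10 is further along than C10-C9.

Where on the path does each member's transition state stand? The transition state is late in both members.

The charges on the reacting atoms, the progress of the two breaking bonds and the evenness of the change still need checking, member against member. The two members are about the same in the mean share of their change in bond order that the two breaking bonds have made, the charge on O6, the charge on C10, the charge on C9 and the synchronicity, all at the transition state.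

Where does the step end, once the carbon monoxide has gone? The reaction energy in electronic energy between the separate, relaxed molecules of the two sides at ωB97M-V/def2-TZVP//B3LYP-D3(BJ)/def2-SVP in the gas phase for the 1,3-dioxolan-2-yl member, 14.4 kcal/mol, and that for the 3,5-difluorophenyl member, 13.5 kcal/mol, are about the same.

One question remains: how far does the gap hang on the method behind the energies? The barrier in electronic energy above the reactant at its lowest located minimum at B3LYP-D3(BJ)/def2-SVP in the gas phase for the 1,3-dioxolan-2-yl member, 29.9 kcal/mol, is higher than that for the 3,5-difluorophenyl member, 28.7 kcal/mol.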